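I start with what is drawn: `C1CC[C:7](=[CH2:6])[C:2](=[CH2:8])C1.N#C[CH:4]=[CH2:1]>>N#C[C@H:4]1[CH2:6][C:7]2=[C:2](CCCC2)[CH2:8][CH2:1]1`. The left partner is a six-membered carbon ring. Two neighbouring ring carbons, C7 and C2, each carry an exocyclic methylene: C6 sits on C7 and C8 sits on C2. The other four ring atoms are plain methylene groups. The right partner has two alkene carbons. C4 carries the cyano group and one hydrogen, and C1 is a bare methylene end. C6 and C8 carry hydrogens alone.

Now the bonds. Two bonds form, C8-C1 and C6-C4. C8-C2 drops to a single bond. C7-C6 drops to a single bond. C1-C4 drops to a single bond. C2-C7 rises to a double bond. The atoms C4, C6, C7, C2, C8 and C1 make up a new six-membered ring in the product, and C4 keeps the cyano group.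

As drawn, from left to right, this step is a Diels-Alder reaction. The transition state I take up is the endo one.

Now I ask what the step costs. How high is the climb from the two molecules to that saddle point? Does one saddle point carry one number or several? What happens to the number when the geometries stay and the level changes? What happens when the medium changes? Where does the step end?

I fix my terms before I quote anything. The level is M06-2X/def2-TZVP//B3LYP-D3(BJ)/def2-SVP in the gas phase, the energies are given in electronic energy and a barrier is counted from the separated molecules, unless something else is named. For this step the climb comes out as a 15.8 kcal/mol barrier in electronic energy above the separated molecules at M06-2X/def2-TZVP//B3LYP-D3(BJ)/def2-SVP in the gas phase.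

I keep the geometries and change the level. On the geometries optimised at B3LYP-D3(BJ)/def2-SVP, the saddle point's and those of the minima on both sides, the barrier in electronic energy above the separated molecules in the gas phase comes to 9.0 kcal/mol at B3LYP-D3(BJ)/def2-SVP, 12.8 kcal/mol at B3LYP-D3(BJ)/def2-TZVP, 13.7 kcal/mol at ωB97X-D/def2-SVP and 15.8 kcal/mol at M06-2X/def2-TZVP.

The geometries belong to one level, and I compare two of the others with it. With B3LYP-D3(BJ)/def2-SVP as the reference, B3LYP-D3(BJ)/def2-TZVP//B3LYP-D3(BJ)/def2-SVP gives a barrier, counted from the separated molecules, that is 3.8 kcal/mol higher, in electronic energy in the gas phase. A second comparison runs the same way: with B3LYP-D3(BJ)/def2-SVP as the reference, ωB97X-D/def2-SVP//B3LYP-D3(BJ)/def2-SVP gives a barrier, counted from the separated molecules, that is 4.7 kcal/mol higher, in electronic energy in the gas phase.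

Last, I change the medium. For the first continuum, the barrier, counted from the separated molecules, moves by 0.2 kcal/mol on the way from the gas phase into a conductor-like polarizable continuum model of acetonitrile, at B3LYP-D3(BJ)/def2-SVP, in electronic energy: the two values count as about the same. For the second, the barrier, counted from the separated molecules, moves by 0.2 kcal/mol on the way from the gas phase into a conductor-like polarizable continuum model of toluene, at B3LYP-D3(BJ)/def2-SVP, in electronic energy: the two values count as about the same.

Now the end of the path. The step ends at a -40.3 kcal/mol reaction energy in electronic energy between the minima at the two ends of the path at M06-2X/def2-TZVP//B3LYP-D3(BJ)/def2-SVP in the gas phase. I also note a -40.0 kcal/mol reaction energy in electronic energy between the minima at the two ends of the path at B3LYP-D3(BJ)/def2-SVP in the gas phase.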